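The tetrazine `CS[c:10]1[n:9][n:8][c:7](SC)[n:2][n:1]1` is a six-membered ring of four nitrogens and two carbons, and the two carbons, C7 and C10, sit opposite one another. Each of them carries a methylthio group. C7 has N2 and N8 as ring neighbours, and C10 has N1 and N9. The isocyanide `C1CC1[N+:3]#[C-:6]` ends in carbon C6, which is bound to N3, and N3 carries a cyclopropyl group. The product as drawn is `CS[C@@:10]12/[C:6](=[N:3]\C3CC3)[C@@:7](SC)([N:8]=[N:9]1)[N:2]=[N:1]2`.

The step drawn here, read from left to right, is a [4+1] cycloaddition of an isocyanide to a 1,2,4,5-tetrazine.

Reading across the drawing, C6 ends up joined to both ring carbons: C6-C10 and C6-C7 form in the same step. In the product C6 is drawn with a double bond to N3, and the ring nitrogens pair off as N1-N2 and N8-N9, each drawn as a double bond.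

The forecaster reasoned that C6 would behave like a carbene. The forecaster reasoned that the tetrazine was very electron-poor, with a low-lying empty orbital matched to the lone pair of C6. It expected the methylthio groups to blunt the ring's appetite a little and to get in the way at the two attacked carbons. The forecaster thought the small cyclopropyl group would hardly hinder the approach. The forecaster judged the barrier from that balance.

Two strong new bonds and the change of the isocyanide end to an imine should count in favour of the reaction. The forecaster reasoned that the cage with its two azo bridges and the lost ring stabilization would take some of that back. It concluded that the reaction would run clearly downhill.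

Now for the height of the climb. Unless something else is named, an energy here is an electronic energy at ωB97M-V/def2-TZVP on geometries from B3LYP-D3(BJ)/def2-SVP in the gas phase and a barrier is counted from the separated molecules. The climb to the saddle point comes out as a barrier of 18.6 kcal/mol above the separated molecules, in electronic energy at ωB97M-V/def2-TZVP//B3LYP-D3(BJ)/def2-SVP in the gas phase. The blind forecast of 16.0 kcal/mol for the barrier in electronic energy above the separated molecules at ωB97M-V/def2-TZVP//B3LYP-D3(BJ)/def2-SVP in the gas phase lies 2.6 kcal/mol under the calculated value.

Zero-point energy is the first thing to fold in, and the barrier, counted from the separated molecules, moves by 0.7 kcal/mol when electronic energy with zero-point energy takes the place of electronic energy at B3LYP-D3(BJ)/def2-SVP in the gas phase: the two values count as about the same. Enthalpy gives a barrier of 19.0 kcal/mol above the separated molecules, in enthalpy at ωB97M-V/def2-TZVP//B3LYP-D3(BJ)/def2-SVP in the gas phase. Free energy puts the step at a barrier of 30.9 kcal/mol above the separated molecules, in free energy (harmonic, 1 atm) at ωB97M-V/def2-TZVP//B3LYP-D3(BJ)/def2-SVP in the gas phase. A separate treatment of the low modes brings a barrier of 32.4 kcal/mol above the separated molecules, in free energy (low modes after Grimme, 1 atm) at ωB97M-V/def2-TZVP//B3LYP-D3(BJ)/def2-SVP in the gas phase.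

For dissolved molecules the standard state of a free energy puts each species at unit molar concentration and not at a fixed pressure. Switching to that state gives a barrier of 29.0 kcal/mol above the separated molecules, in free energy (harmonic, 1 M) at ωB97M-V/def2-TZVP//B3LYP-D3(BJ)/def2-SVP in the gas phase. With the low modes handled separately as well, the figure comes to a barrier of 30.5 kcal/mol above the separated molecules, in free energy (low modes after Grimme, 1 M) at ωB97M-V/def2-TZVP//B3LYP-D3(BJ)/def2-SVP in the gas phase.

The path closes with a reaction energy of 9.9 kcal/mol between the minima at the two ends of the path, in electronic energy at ωB97M-V/def2-TZVP//B3LYP-D3(BJ)/def2-SVP in the gas phase. The geometry method gives a reaction energy of 13.0 kcal/mol between the minima at the two ends of the path, in electronic energy at B3LYP-D3(BJ)/def2-SVP in the gas phase. The two sides show a reaction energy of -3.7 kcal/mol between the separate, relaxed molecules of the two sides, in electronic energy at ωB97M-V/def2-TZVP//B3LYP-D3(BJ)/def2-SVP in the gas phase. The blind forecast of -28.0 kcal/mol for the reaction energy in electronic energy between the separate, relaxed molecules of the two sides at ωB97M-V/def2-TZVP//B3LYP-D3(BJ)/def2-SVP in the gas phase lies 24.3 kcal/mol under the calculated value.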